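`CC/[CH:4]=[CH:8]/[CH:3]=[CH2:1].C[C:5]([N+](=O)[O-])=[CH2:9]`

Let us start at the board with the ring in which the bonds change: C1, C3, C8, C4, C5 and C9, six atoms in all. The reaction as drawn is `CC/[CH:4]=[CH:8]/[CH:3]=[CH2:1].C[C:5]([N+](=O)[O-])=[CH2:9]>>CC[C@H:4]1[CH:8]=[CH:3][CH2:1][CH2:9][C@:5]1(C)[N+](=O)[O-]`. C4 carries the ethyl group, and C5 carries the methyl group and the nitro group. Two bonds form, C1-C9 and C4-C5. C1-C3, C8-C4 and C9-C5 each drop to a single bond, and C3-C8 rises to a double bond. The step drawn here, read from left to right, is a Diels-Alder reaction. The saddle point we follow is the exo one, with the nitro group as the reference group.

How high is the barrier of this step? From where do we count it? How far does the number move when we change the level, and when we change the medium?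

The level is ωB97M-V/def2-TZVP//B3LYP-D3(BJ)/def2-SVP in the gas phase, the energies are given in electronic energy and a barrier is counted from the separated molecules, unless something else is named. For the saddle point of this step the calculation arrives at a barrier that comes to 15.0 kcal/mol in electronic energy above the separated molecules at ωB97M-V/def2-TZVP//B3LYP-D3(BJ)/def2-SVP in the gas phase.

From where do we count? Two partners offer two zeros: the separated molecules and the complex that they form. Taking the complex as the zero, we have a barrier that comes to 18.0 kcal/mol in electronic energy above the complex of the two partners at ωB97M-V/def2-TZVP//B3LYP-D3(BJ)/def2-SVP in the gas phase. Now we turn to the two zeros at the level of the geometry. Counted from the complex of the two partners the barrier in electronic energy at B3LYP-D3(BJ)/def2-SVP in the gas phase is 5.1 kcal/mol higher than counted from the separated molecules. The depth of the complex is no sharp number here: in a double-zeta basis close partners borrow each other's basis functions, and that lowers both the complex and the transition state by a few kcal/mol against the separated molecules.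

Next we hold the structures still and change only the method. In the calculation, keeping the structures of the saddle point and of the minima on both sides as B3LYP-D3(BJ)/def2-SVP gave them, the barrier in electronic energy above the separated molecules in the gas phase is 6.7 kcal/mol at B3LYP-D3(BJ)/def2-SVP, 5.7 kcal/mol at B3LYP-D3(BJ)/6-31G(d), 5.3 kcal/mol at PBE0-D3(BJ)/def2-SVP, 15.0 kcal/mol at ωB97X-D/def2-TZVP and 15.0 kcal/mol at ωB97M-V/def2-TZVP. Each of these settings has its shift, so let us take the pairs one at a time. Set against B3LYP-D3(BJ)/def2-SVP, B3LYP-D3(BJ)/6-31G(d)//B3LYP-D3(BJ)/def2-SVP moves the barrier, counted from the separated molecules, by 1.0 kcal/mol: the two values count as about the same; both barriers are in electronic energy in the gas phase. On to the next pair. Set against B3LYP-D3(BJ)/def2-SVP, PBE0-D3(BJ)/def2-SVP//B3LYP-D3(BJ)/def2-SVP lowers the barrier, counted from the separated molecules, by 1.4 kcal/mol; both barriers are in electronic energy in the gas phase. And the last pair. Set against B3LYP-D3(BJ)/def2-SVP, ωB97X-D/def2-TZVP//B3LYP-D3(BJ)/def2-SVP raises the barrier, counted from the separated molecules, by 8.3 kcal/mol; both barriers are in electronic energy in the gas phase.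

Last comes the medium. Does a continuum around the molecules move the barrier? For acetonitrile, at B3LYP-D3(BJ)/def2-SVP, in electronic energy, a conductor-like polarizable continuum model of acetonitrile in place of the gas phase moves the barrier, counted from the separated molecules, by 0.3 kcal/mol: the two values count as about the same; at B3LYP-D3(BJ)/def2-SVP, in electronic energy, the SMD (solvation model based on density) continuum model of acetonitrile in place of the gas phase moves the barrier, counted from the separated molecules, by 0.2 kcal/mol: the two values count as about the same. For toluene, at B3LYP-D3(BJ)/def2-SVP, in electronic energy, a conductor-like polarizable continuum model of toluene in place of the gas phase moves the barrier, counted from the separated molecules, by 0.0 kcal/mol: the two values count as about the same; at B3LYP-D3(BJ)/def2-SVP, in electronic energy, the SMD (solvation model based on density) continuum model of toluene in place of the gas phase moves the barrier, counted from the separated molecules, by 0.5 kcal/mol: the two values count as about the same.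

Where does the step lead? The step has a -40.1 kcal/mol reaction energy in electronic energy between the minima at the two ends of the path at ωB97M-V/def2-TZVP//B3LYP-D3(BJ)/def2-SVP in the gas phase. It also has a -35.7 kcal/mol reaction energy in electronic energy between the minima at the two ends of the path at B3LYP-D3(BJ)/def2-SVP in the gas phase.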